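My notes on what "the barrier" means, for one saddle point. Start from the drawing: `C[C@H:1]1[S:8][CH:6]=[C:7]1Br>>C/[CH:1]=[C:7](\Br)[CH:6]=[S:8]`. The left-hand structure holds a four-membered ring of three carbons and one sulfur. C1 carries the methyl group and one hydrogen, and it is bonded to S8. C7, its other ring neighbour, carries the bromine. C6 carries one hydrogen and is bonded to S8 and C7. On the right the ring is gone, leaving an open chain with the methyl group on C1, the bromine on C7 and the sulfur at the end of the chain on C6. S8-C1 breaks. C7-C1 rises to a double bond, S8-C6 rises to a double bond, and C6-C7 drops to a single bond. The step drawn here, read from left to right, is a four-electron ring opening of a 2H-thiete.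

How high is the barrier of this step? Which number do I mean when one saddle point can be quoted in several kinds of energy? And which way does each added term move it?

For everything below, the level is ωB97M-V/def2-TZVP//B3LYP-D3(BJ)/def2-SVP in the gas phase, the energies are given in electronic energy and a barrier is counted from the reactant at its lowest located minimum, unless something else is named. Bare electronic energy comes first. The saddle point has a 27.9 kcal/mol barrier at ωB97M-V/def2-TZVP//B3LYP-D3(BJ)/def2-SVP in the gas phase, in electronic energy, above the reactant at its lowest located minimum. Then comes the zero-point term, and with it the step has a 26.5 kcal/mol barrier at ωB97M-V/def2-TZVP//B3LYP-D3(BJ)/def2-SVP in the gas phase, in electronic energy with zero-point energy, above the reactant at its lowest located minimum. Enthalpy is the next kind, and there the step has a 26.5 kcal/mol barrier at ωB97M-V/def2-TZVP//B3LYP-D3(BJ)/def2-SVP in the gas phase, in enthalpy, above the reactant at its lowest located minimum.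

The next kind is the difference between the transition state and the reactant at a given temperature and standard state, and it is the quantity that enters the rate constant. Its harmonic form gives a 26.1 kcal/mol barrier at ωB97M-V/def2-TZVP//B3LYP-D3(BJ)/def2-SVP in the gas phase, in free energy (harmonic, 1 atm), above the reactant at its lowest located minimum. With the other standard state, the harmonic treatment gives a 26.1 kcal/mol barrier at ωB97M-V/def2-TZVP//B3LYP-D3(BJ)/def2-SVP in the gas phase, in free energy (harmonic, 1 M), above the reactant at its lowest located minimum. Treating the low modes after Grimme gives a 26.2 kcal/mol barrier at ωB97M-V/def2-TZVP//B3LYP-D3(BJ)/def2-SVP in the gas phase, in free energy (low modes after Grimme, 1 atm), above the reactant at its lowest located minimum. Put as a shift, the barrier, counted from the reactant at its lowest located minimum, falls by 1.7 kcal/mol when free energy (low modes after Grimme, 1 atm) takes the place of electronic energy at B3LYP-D3(BJ)/def2-SVP in the gas phase. The other standard state, with those low modes, gives a 26.2 kcal/mol barrier at ωB97M-V/def2-TZVP//B3LYP-D3(BJ)/def2-SVP in the gas phase, in free energy (low modes after Grimme, 1 M), above the reactant at its lowest located minimum.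

Final question: where does the step end in energy? The opening has a reaction energy of -0.7 kcal/mol at ωB97M-V/def2-TZVP//B3LYP-D3(BJ)/def2-SVP in the gas phase, in electronic energy, between the minima at the two ends of the path. It also shows a reaction energy of -6.4 kcal/mol at B3LYP-D3(BJ)/def2-SVP in the gas phase, in electronic energy, between the minima at the two ends of the path.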